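In `C=C[C:7](C(=O)OC)=[N+:4]=[N-:5]`, C7 carries a vinyl group, a methyl ester group and a chain of two nitrogens. N4 is joined to C7 by a double bond and bears the positive formal charge, while N5 stands at the open end of the chain and bears the negative one. This molecule is a diazo ester, with both of its carbon substituents directly on the reacting carbon. Its partner, `FC(F)[C:3]#[CH:6]`, is an alkyne with a triple bond between C3 and C6. C3 bears a difluoromethyl group, and C6 bears a hydrogen. Two bonds form: C7 bonds to C6, the hydrogen-bearing end of the alkyne, and N5 bonds to C3, the end bearing the difluoromethyl group. At these atoms, C7-N4 drops to a single bond and the triple bond C6-C3 becomes a double bond. The product, `C=C[C@:7]1(C(=O)OC)[N:4]=[N:5][C:3](C(F)F)=[CH:6]1`, holds a new ring of five atoms. In it, C7 is a saturated carbon that now bears C6 and N4 beside its vinyl and ester groups, and the two nitrogens carry no formal charge.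

Of this reaction's class 31 reactions are computed by us and summarised on a card (the numbers of one class's reactions, counted together); each is, as drawn, a 1,3-dipolar cycloaddition of a diazo compound to an alkyne; these reactions all pair a diazo compound with a terminal alkyne; of each the card counts the path that bonds the substituted carbon of the alkyne to the nitrogen end of the dipole. Energies are electronic energies at ωB97M-V/def2-TZVP//B3LYP-D3(BJ)/def2-SVP in the gas phase; a barrier counts from the separated molecules. The card's barriers have a median of 15.5 kcal/mol; eight of ten lie between 10.4 kcal/mol and 18.7 kcal/mol. With each member left out in turn, the median of the others misses its barrier by 2.5 kcal/mol on the mean and comes within two kcal/mol for 55% of them. Made without this reaction, the estimate is 15.4 kcal/mol. Calculated, this reaction's barrier is 16.9 kcal/mol. Among the card's barriers this one lies inside the span that holds eight of ten. The estimate came out 1.5 kcal/mol too low, a miss smaller than the card's mean error of 2.5 kcal/mol. At the saddle point, C7-C6 spans 2.17 Å to 2.25 Å over the card's middle eight tenths, is estimated at 2.23 Å and calculated at 2.21 Å; N5-C3 spans 2.26 Å to 2.41 Å over the card's middle eight tenths, is estimated at 2.36 Å and calculated at 2.20 Å.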